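Could you take me along this step, from the sulfonium ylide to what it gives?

Gladly; begin with the drawing, `C[S@+:7]([CH2-:5])[CH2:4][CH:2](CC#N)CC#N>>C[S:7][CH3:5].N#CC[C:2](CC#N)=[CH2:4]`. S7 bears the formal positive charge and three carbons: a methyl group, C5, a methylene carbon with the formal negative charge, and C4, a second methylene carbon. C4 is joined to C2. C2 carries H2 and two cyanomethyl groups, so it has three carbon neighbours, and H2 is the one hydrogen on it. Count along the chain from C5 to H2 and you meet S7, C4 and C2. Now compare the two sides of the arrow. H2-C5 forms, H2-C2 breaks and C4-S7 breaks, so two bonds break and one forms. C2-C4 rises to a double bond, which gives the alkene `[CH2:4]=[C:2](CC#N)CC#N`, with C4 as its methylene end and C2 holding both cyanomethyl groups. S7 keeps C5 and its methyl group, and with the former H2 on C5 that makes the sulfide `C[S:7][CH3:5]`. On the right of the arrow, neither S7 nor C5 carries a formal charge. The step drawn here, read from left to right, is an alpha',beta elimination of a free sulfonium ylide over five centres, the ylide carbon taking the beta hydrogen, giving an alkene and a sulfide.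

In the transition state, the reacting atoms H2, C5, S7, C4 and C2 form a ring of five atoms. Now we can follow the path in numbers. As our convention, the level is B3LYP-D3(BJ)/def2-SVP in the gas phase, the energies are given in electronic energy and a barrier is counted from the minimum at the reactant end of the path, unless something else is named. Alongside that, charges are IAO charges and bond orders are Wiberg bond orders in the IAO basis.

Take H2 and the bond C4-S7 in the calculation: 26% into the stretch of the path in which the bonds change, the electronic energy at B3LYP-D3(BJ)/def2-SVP in the gas phase stands at 4.3 kcal/mol above the minimum at the reactant end of the path; H2-C5 is 1.81 Å long (bond order 0.19), H2-C2 is 1.16 Å long (0.74), C4-S7 is 2.22 Å long (0.53).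

Where does the transition state lie? The transition state comes at 37% of the stretch of the path in which the bonds change. How far have the bond changes come there? Judged by how far the bond changes have come at the transition state, 30% on average (under 40% early, over 60% late), the transition state is early; the per cent of the stretch says where it lies on the way, which is another measure. And how do H2-C5, H2-C2 and C4-S7 stand at that point? H2-C5, H2-C2 and C4-S7 are about equally far along at the transition state.

How high is the transition state? The calculation puts the climb at a barrier of 5.3 kcal/mol at B3LYP-D3(BJ)/def2-SVP in the gas phase, in electronic energy, above the minimum at the reactant end of the path. Beside it stands a barrier of 12.5 kcal/mol at ωB97M-V/def2-TZVP//B3LYP-D3(BJ)/def2-SVP in the gas phase, in electronic energy, above the minimum at the reactant end of the path.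

Do H2-C2 and H2-C5 change together, or one after the other? Along the path H2-C2 and H2-C5 change together. The path has a single stage. And where along the stretch does each of the three bonds reach its midpoint? H2-C5 is half changed at 43% of the stretch of the path in which the bonds change, H2-C2 is half changed at 43% of that stretch, and C4-S7 is half changed at 48% of that stretch.

Look once more at H2 and at the bond C4-S7: 98% into the stretch of the path in which the bonds change, the electronic energy at B3LYP-D3(BJ)/def2-SVP in the gas phase stands at 26.5 kcal/mol below the minimum at the reactant end of the path; H2-C5 is 1.10 Å long (bond order 0.94), H2-C2 is 2.25 Å long (0.02), C4-S7 is 2.75 Å long (0.09). The point at 98% of that stretch is not the path's end: its energy stands 11.4 kcal/mol above the minimum at the product end of the path. For the step as a whole, the calculation gives a reaction energy of -37.9 kcal/mol at B3LYP-D3(BJ)/def2-SVP in the gas phase, in electronic energy, between the minima at the two ends of the path.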